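`CC(C)[C:8](=[O:3])[SiH3:1]`

Which bonds at Si1 have to be made and broken in `CC(C)[C:8](=[O:3])[SiH3:1]>>CC(C)[C:8][O:3][SiH3:1]`?

As drawn, from left to right, this step is a 1,2-shift of silicon from carbon to oxygen in an acylsilane.

Si1-O3 is the new bond on the product side, and Si1-C8 is lost. C8-O3, a double bond in the reactant, drops to a single bond.

What is the molecule on the left? It is an acylsilane with a carbonyl group at its centre. C8 has three partners there: the double-bonded O3, Si1, and the branching carbon of an isopropyl group. Si1 bears three hydrogens beside C8. O3 has C8 as its sole partner.

What is the molecule on the right? It is a siloxycarbene, an isomer of the reactant. C8 has two bonds as drawn, one to the isopropyl group and one to O3, and it carries no hydrogen. It is a divalent carbon with no formal charge. O3 stands between C8 and Si1, with two single bonds. Si1, with its three hydrogens, is bonded to O3.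

All energies are electronic energies in the gas phase; both levels are run on one set of geometries, from B3LYP-D3(BJ)/def2-SVP; a reaction energy is the difference between the reactant and the product, each at its lowest located minimum.

At B3LYP-D3(BJ)/def2-SVP this step's reaction energy is 35.6 kcal/mol; at ωB97M-V/def2-TZVP it is 28.8 kcal/mol; that is a shift of -6.8 kcal/mol.

In this class, with 105 steps counted, the shift has its median at -6.6 kcal/mol; -6.9 kcal/mol to -6.3 kcal/mol holds eight of ten; this step, one of those counted, lies inside that span.

Given a further step of the class, take 6.6 kcal/mol off its reaction energy at B3LYP-D3(BJ)/def2-SVP to estimate the one at ωB97M-V/def2-TZVP; 0.3 kcal/mol is the margin, that span's farthest reach from its median; the margin tells how well the one level can stand in for the other in this class, not how accurate either is.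

For this step the rule yields 35.6 kcal/mol less 6.6 kcal/mol, that is 29.0 kcal/mol, where ωB97M-V/def2-TZVP gives 28.8 kcal/mol; the two values lie 0.2 kcal/mol apart, inside the margin.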